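Student: In `C=C(C)[C:2]1([C:8](=C)C)[O:5][CH:9]1N>>C=C(C)[C:2](=[O:5])[CH:9](N)[C:8](=C)C`, an epoxide turns into a ketone and an isopropenyl group changes carbons. How do I think that through?

Tutor: Which of the three bonds that are made or broken has changed by the greatest share at the saddle point? That is the question to carry through the structures.

Read the reactant `C=C(C)[C:2]1([C:8](=C)C)[O:5][CH:9]1N`. It holds a three-membered ring of C2, O5 and C9. C2 bears two isopropenyl groups, one of them attached through C8. C9 bears a hydrogen and the amino group. Now read the product `C=C(C)[C:2](=[O:5])[CH:9](N)[C:8](=C)C`. O5 is bonded to C2 alone, as a carbonyl oxygen, and C8 is bonded to C9. So C9-O5 breaks, C2-C8 breaks, C9-C8 forms, and C2-O5 rises to a double bond. The four reacting atoms C2, C8, C9 and O5 make up a four-membered ring at the transition state.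

What do the three distances look like there? The calculation gives lengths of 2.23 Å for C9-C8 and 1.65 Å for C2-C8 and 2.34 Å for C9-O5 at the transition state.

Distances alone do not tell how much of its change each bond has made, and for that we need bond orders. A word on what these mean: the charges are IAO charges and the bond orders are of Wiberg's kind, in the IAO basis, at B3LYP-D3(BJ)/def2-SVP on the data set's geometries. For the ring bond to oxygen the calculation finds that C9-O5 has made 87% of its change in bond order at the transition state. For the two bonds of the migrating carbon, C2-C8 has made 24% of its change in bond order, and C9-C8 has made 15% of its change in bond order. This gives the reply to my opening question: at the transition state, C9-O5 is further along than C9-C8, and at the transition state, C2-C8 is less advanced than C9-O5. And the bond that becomes the carbonyl? The calculation gives a bond order of 1.23 for C2-O5 at the transition state.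

With the oxygen parted from C9 in this picture, where does the charge sit? The calculation puts -0.71 e on O5 and 0.11 e on C9.

Does the saddle point look like the reactant or like the product? Over the three bonds, the three forming and breaking bonds have made 42% of their change in bond order on average at the transition state, and by that measure the transition state is central.

Only now the energies, and a convention comes with them: what follows is electronic energy at B3LYP-D3/TZVP in the gas phase wherever nothing else is named, with each barrier counted from the reactant as the data set optimised it on its own. The RGD1 data set gives the energies, at B3LYP-D3/TZVP; ours, on the set's geometries, are the bond orders and charges, at B3LYP-D3(BJ)/def2-SVP; the set assigned the saddle point to this reaction with a trained classifier, and it reports no path followed from it at a DFT level. How high is the climb? The calculation gives a 36.0 kcal/mol barrier in electronic energy at B3LYP-D3/TZVP in the gas phase (above the reactant as the data set optimised it on its own). How do the two sides compare? There is a reaction energy in electronic energy at B3LYP-D3/TZVP in the gas phase (between the molecules of the two sides, each as the data set optimised it on its own) that comes to -19.9 kcal/mol. And for the way back, from ketone to epoxide, the calculation gives a reverse barrier in electronic energy at B3LYP-D3/TZVP in the gas phase (above the product as the data set optimised it on its own) that comes to 55.9 kcal/mol.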